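Which bonds change when the bromoketene and the thiophene aldehyde combine, and how high is the barrier of this step?

In the reaction as drawn, `O=[C:8]=[CH:9]Br.c1csc([CH:7]=[O:2])c1>>O=[C:8]1[C@H:9](Br)[C@@H:7](c2cccs2)[O:2]1`, C9 of the ketene bears a bromine and a hydrogen, and its neighbour C8 bears the terminal oxygen; C7 of the aldehyde bears a hydrogen and the thiophene ring, and its neighbour O2 bears nothing else. The step drawn here, read from left to right, is a [2+2] cycloaddition of a ketene with a carbonyl compound to a beta-lactone.

The ketene is a cumulated chain: C8 is doubly bonded on one side to the terminal oxygen and on the other to C9, and it carries neither hydrogen nor any other substituent. The aldehyde has one carbon-oxygen double bond, C7-O2. The thiophene ring has five ring atoms, four carbons and one sulfur. Its only substituent is the aldehyde group, which stands on a carbon next to the sulfur.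

Between the two molecules, C9-C7 forms and C8-O2 forms. These are the two new bonds, and nothing leaves: the product contains every atom of both reactants. Within the ketene, C9-C8 drops to a single bond. Within the aldehyde, C7-O2 drops to a single bond. The bond from C8 to the terminal oxygen is drawn double on both sides, and the thiophene ring and the bromine are drawn unchanged.

The product holds a new four-membered ring, a lactone. Its ring atoms are C8, C9, C7 and O2, in that sequence. C8 now bears the carbonyl oxygen, C9 its bromine and hydrogen, and C7 its hydrogen and the thiophene ring, and the drawing gives C9 and C7 each a defined configuration.

B3LYP-D3(BJ)/def2-SVP, gas phase, for energies, geometries and harmonic frequencies alike; in this class two molecules meet at the saddle point, and both barriers count from the separated molecules. Vibrations keep half a quantum each even at absolute zero: the zero-point energy; its change on the way to the saddle point goes into the barrier. 10.0 kcal/mol in electronic energy, 11.6 kcal/mol with zero-point energy: a correction of +1.6 kcal/mol. Over 380 counted reactions of the class: a median of +1.6 kcal/mol, +1.2 kcal/mol to +1.9 kcal/mol for four in five. Adding 1.6 kcal/mol to the electronic barrier of each of these reactions gave the one with zero-point energy to within 0.4 kcal/mol in at least four cases in five: the margin to keep. Here: 10.0 kcal/mol plus 1.6 kcal/mol makes 11.6 kcal/mol, against 11.6 kcal/mol computed: 0.0 kcal/mol apart, inside the margin. B3LYP-D3(BJ)/def2-SVP puts this step's electronic barrier too low: on the same geometries ωB97M-V/def2-TZVP gives 17.2 kcal/mol.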